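The reaction in front of me is the one the forecaster saw: `CO[B:5](OC)[CH2:3][CH:4]=[CH2:6].c1csc([CH:2]=[O:8])c1>>CO[B:5](OC)[O:8][C@@H:2](c1cccs1)[CH2:6][CH:4]=[CH2:3]`. The forecaster thought of boron at once, and it reasoned that O8 should coordinate to B5 as to a Lewis acid.

The step drawn here, read from left to right, is an allylboration of an aldehyde. Partner A is `[CH2:6]=[CH:4][CH2:3][B:5](OC)OC`, which bears C3, C4, B5 and C6, and partner B is `[O:8]=[CH:2]c1cccs1`, which bears C2 and O8.

I read the drawing slowly. Partner A has a boron atom with two methoxy groups, and the three-carbon allyl chain hangs on it through C3. Partner B has an aldehyde group on a thiophene ring, with C2 as the carbonyl carbon. Now the bonds. C6-C2 forms. B5-O8 forms. C3-B5 breaks. C4-C3 rises to a double bond. C6-C4 drops to a single bond, and O8-C2 drops to a single bond as well. That makes two bonds formed and one broken. I walk round the reacting atoms: B5, O8, C2, C6, C4, C3, and back to B5. They form a ring of six atoms, and the shape of the transition state here is a boat.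

I go back to the forecaster's reasoning and keep it apart from mine. The forecaster pictured one concerted transfer of the allyl group from boron to the carbonyl carbon. The forecaster argued that the boat should cost energy. The thiophene ring would sit close to the two methoxy groups, and the ring bonds would eclipse. The forecaster reasoned that conjugation with the thiophene ring would make C2 less electrophilic and would delay C6-C2 a little. It reasoned that the methoxy groups would soften the Lewis acidity of B5, so the contact with O8 should start weak and would have to tighten on the way to the saddle. The forecaster expected B5-O8 to be close to its final length and C6-C2 to be still long. The forecaster judged that one bond largely made and another hardly made would put the saddle point in the centre of the path. The forecaster expected a barrier raised by the boat, and it guessed a length for each of the two forming bonds.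

Now I turn to the calculation, one item at a time. I start with the height of the climb. Energies are given in electronic energy at B3LYP-D3(BJ)/def2-SVP in the gas phase, unless something else is named, and a barrier is counted from the complex of the two partners. For this boat the calculation gives a 12.3 kcal/mol barrier in electronic energy above the complex of the two partners at B3LYP-D3(BJ)/def2-SVP in the gas phase. The blind forecast of 21.0 kcal/mol for the barrier in electronic energy above the complex of the two partners at B3LYP-D3(BJ)/def2-SVP in the gas phase lies 8.7 kcal/mol over the calculated value. Across the whole step I find a -32.4 kcal/mol reaction energy in electronic energy between the minima at the two ends of the path at B3LYP-D3(BJ)/def2-SVP in the gas phase.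

Next I look at the frontier orbitals of the two partners. One pairing has the HOMO of partner A at -6.7 eV and the LUMO of partner B at -2.1 eV. The other pairing has the HOMO of partner B at -7.1 eV and the LUMO of partner A at 0.3 eV. The gap from the HOMO of partner B to the LUMO of partner A, 7.4 eV, is larger than the gap from the HOMO of partner A to the LUMO of partner B, 4.6 eV.

On to the geometry, starting with the carbon-carbon contact. The path has C6-C2 measuring 1.55 Å at the product end of the path and C6-C2 measuring 2.32 Å at the transition state. The forecast of 2.25 Å for C6-C2 is 0.07 Å shorter than the calculated value and counts as a hit.

The boron-oxygen contact is my next stop. Here I find B5-O8 measuring 1.37 Å at the product end of the path and B5-O8 measuring 1.49 Å at the transition state. The forecast of 1.68 Å for B5-O8 is 0.19 Å longer than the calculated value.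

One bond is left, the one that breaks. Its two values are C3-B5 measuring 1.60 Å at the reactant end of the path and C3-B5 measuring 1.87 Å at the transition state.

Lengths alone leave me short of a measure of progress, so I fix the terms. By bond order is meant the Wiberg bond order in the IAO basis, by charge the IAO charge. I begin with the charges on the carbonyl atoms. The oxygen carries a charge of -0.41 e on O8 at the reactant end of the path, then a charge of -0.33 e on O8 at the transition state. The carbon carries a charge of 0.25 e on C2 at the reactant end of the path, then a charge of 0.17 e on C2 at the transition state. Between the partners, partner A has taken up 0.05 e of charge at the transition state, and partner B has given up 0.05 e of charge at the transition state.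

Now the bond orders. The bond order of B5-O8 at the transition state, 0.77, is larger than that of C6-C2, 0.29. The breaking bond shows C3-B5 with a bond order of 0.55 at the transition state. The remaining three bonds show C4-C3 with a bond order of 1.29, C6-C4 with a bond order of 1.55 and O8-C2 with a bond order of 1.30.

How far has each bond travelled? C6-C2 has covered 30% of the way to its product bond order, and B5-O8 has covered 71% of the way to its product bond order. For the breaking bond, C3-B5 has covered 41% of the way to its product bond order. At the transition state, B5-O8 is further along than C6-C2, and at the transition state, C3-B5 is less advanced than B5-O8. I finish with the two overall figures. The three forming and breaking bonds have made 47% of their change in bond order on average at the transition state, with a synchronicity of 0.75 at the transition state. As for the place of the crest along the path, the blind forecast that the transition state would be central holds: the saddle point is central.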